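Step notes, reacting atoms first, all of it read straight off the drawing: `C[C:2]#[N+:9][S-:8].C[C:3](C)=[CH:5]C1CC1>>C[C:2]1=[N:9][S:8][C@@H:5](C2CC2)[C:3]1(C)C`. One methyl group sits on C2, and it is the only substituent at that carbon besides N9. C3 carries two methyl groups. C5 carries one hydrogen and one cyclopropyl group. Taken apart, the partners are `C[C:2]#[N+:9][S-:8]` and `C[C:3](C)=[CH:5]C1CC1`. In the one with the sulfur, the chain runs from the methyl group through C2 and N9 to S8, with the plus charge drawn on N9 and the minus charge on S8. In the other, C3 and C5 are the two ends of the double bond. The product is `CC1=NS[C@@H](C2CC2)C1(C)C`.

As drawn, from left to right, this step is a 1,3-dipolar cycloaddition of a nitrile sulfide to an alkene.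

Now the bonds, one at a time. C2-C3 forms, a new carbon-carbon bond. S8-C5 forms, a new sulfur-carbon bond. That makes two new bonds, one at each end of the chain from C2 to S8. The pairing as drawn is worth writing down: the methyl-bearing carbon C2 goes to the dimethyl carbon C3, and the sulfur S8 goes to C5, the carbon with the cyclopropyl group. C3-C5 drops to a single bond. C2-N9 is drawn triple on the left and double on the right. Nothing is drawn as breaking outright: both of these bonds change order and stay in place.

Walking round the product: C2, N9, S8, C5, C3, and back to C2. The new ring is five-membered, with one sulfur, one nitrogen and three carbons. The formal charges on N9 and S8 are gone in the product, which is drawn as a neutral molecule with no separated charges. C3 ends up with four carbon neighbours: its two methyl groups, C2 and C5. C5 ends up with four different neighbours: S8, C3, the hydrogen and the cyclopropyl group. The product is drawn with one configuration at that centre. The methyl group stays on C2, now a ring carbon double-bonded to N9. The cyclopropyl group stays on C5 as drawn, its own bonds untouched.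

How far a bond has come means the share that it has made of its change in Wiberg bond order between the path's two ends; energies are electronic, at B3LYP-D3(BJ)/def2-SVP, in the gas phase, counted from the complex of the two partners. The step has a barrier of 17.6 kcal/mol and a reaction energy of -32.2 kcal/mol. The saddle point has C2-C3 at 2.25 Å (bond order 0.28) and S8-C5 at 2.77 Å (bond order 0.25). On the mean the two forming bonds have come 28% of their way at the saddle point; the 410 steps of its class computed alike show a median of 27%, eight of ten between 22% and 32%: this step lies inside that span. Halved at the median of their reaction energies, -33.6 kcal/mol, these steps show a median of 26% at the saddle points of the more downhill half and of 29% in the other half: in this class the bonds have come less far at the saddle points of the more downhill steps; this step is of the less downhill half. Three classes, computed alike and ordered by their median reaction energies, each with that median and, behind it, the median of how far the bonds have come at its saddle points: this step's own class, 410 steps: -33.6 kcal/mol, 27%; 174 steps of the kind a 6 pi electrocyclic ring closure: -22.7 kcal/mol, 40%; 210 steps of the kind a Diels-Alder reaction of an azine with an alkene: -7.0 kcal/mol, 42%. A next step of this step's class has 5 points to allow for around the class's median: eight of ten or more of its steps keep within that; less far the more downhill that next step is. This step's reaction energy is better taken from ωB97M-V/def2-TZVP, which on the same geometries gives -41.8 kcal/mol. At ωB97M-V/def2-TZVP the median reaction energy for this step's class would be about -44 kcal/mol in place of -33.6 kcal/mol. At ωB97M-V/def2-TZVP the median reaction energy for the Diels-Alder reaction of an azine with an alkene would be about -13 kcal/mol in place of -7.0 kcal/mol.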